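Question: for the addition of `CC(=O)[CH:2]=[N+:8]=[N-:1]` to `[CH2:5]=[C:3](C)C(C)=O`, how high is the barrier of the ring closure, and how does that number differ from one level of theory to another?

Answer. The bonds change within a ring of five reacting atoms at the saddle point: C2, N8, N1, C3 and C5. In the labelled reaction `CC(=O)[CH:2]=[N+:8]=[N-:1].CC(=O)[C:3](C)=[CH2:5]>>CC(=O)[C@H:2]1[N:8]=[N:1][C@:3](C)(C(C)=O)[CH2:5]1`, C2 is the carbon of `CC(=O)[CH:2]=[N+:8]=[N-:1]` that bears the acetyl group, N8 is the inner nitrogen with the positive formal charge, and N1 is the terminal nitrogen with the negative one. In `CC(=O)[C:3](C)=[CH2:5]`, C3 carries a methyl and an acetyl group, and C5 is the methylene end. Two bonds form: C2-C5 forms, and N1-C3 forms. Within the two reactants, C2-N8 drops to a single bond and C5-C3 drops to a single bond. The product `CC(=O)[C@@H:2]1[CH2:5][C@@:3](C)(C(C)=O)[N:1]=[N:8]1` is a ring of three carbons and two nitrogens, with one acetyl group on C2 and the other, beside the methyl group, on C3.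

The saddle point and the minima on both sides were optimised at B3LYP-D3(BJ)/def2-SVP; every other level named below is a single point on those geometries. A convention comes in ahead of any energy: unless something else is named, an energy here is an electronic energy at B3LYP-D3(BJ)/def2-SVP in the gas phase, and a barrier is counted from the separated molecules.

How high does the saddle point lie at the geometry's own level, and what does the ring closure give back? The optimised structures yield a barrier of 11.7 kcal/mol in electronic energy above the separated molecules at B3LYP-D3(BJ)/def2-SVP in the gas phase. For the whole step the calculation finds a reaction energy in electronic energy between the separate, relaxed molecules of the two sides at B3LYP-D3(BJ)/def2-SVP in the gas phase that comes to -25.7 kcal/mol.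

What does the next level in the series say of the same step? Here comes a barrier of 20.3 kcal/mol in electronic energy above the separated molecules at B3LYP/def2-SVP//B3LYP-D3(BJ)/def2-SVP in the gas phase. As for the shift, set against B3LYP-D3(BJ)/def2-SVP, B3LYP/def2-SVP//B3LYP-D3(BJ)/def2-SVP raises the barrier, counted from the separated molecules, by 8.6 kcal/mol, both in electronic energy in the gas phase. The two sides are separated by a reaction energy in electronic energy between the separate, relaxed molecules of the two sides at B3LYP/def2-SVP//B3LYP-D3(BJ)/def2-SVP in the gas phase that comes to -17.9 kcal/mol.

Which numbers belong to the third level? The single points give a barrier of 10.6 kcal/mol in electronic energy above the separated molecules at PBE0-D3(BJ)/def2-SVP//B3LYP-D3(BJ)/def2-SVP in the gas phase. Beside it stands a reaction energy in electronic energy between the separate, relaxed molecules of the two sides at PBE0-D3(BJ)/def2-SVP//B3LYP-D3(BJ)/def2-SVP in the gas phase that comes to -33.8 kcal/mol.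

And the fourth level, which differs in basis set as well? Its single points lead to a barrier of 17.8 kcal/mol in electronic energy above the separated molecules at M06-2X/def2-TZVP//B3LYP-D3(BJ)/def2-SVP in the gas phase. The step as a whole has a reaction energy in electronic energy between the separate, relaxed molecules of the two sides at M06-2X/def2-TZVP//B3LYP-D3(BJ)/def2-SVP in the gas phase that comes to -26.0 kcal/mol. As for the shift of this level, set against B3LYP-D3(BJ)/def2-SVP, M06-2X/def2-TZVP//B3LYP-D3(BJ)/def2-SVP raises the barrier, counted from the separated molecules, by 6.2 kcal/mol, both in electronic energy in the gas phase.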